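Notes to self on the ring opening of `C=CC1C(N)C1O`.

What the forecaster could see: the two structures, the bonds that change, and what was asked. What it could not see: any number from the calculation. The labelled reaction is `OC1[CH:1]([CH:8]=[CH2:5])[CH:9]1[NH2:4]>>[H]/[N:4]=[CH:9]/C(O)/[CH:1]=[CH:8]\[CH3:5]`.

Reading the drawing is free. The reactant is a three-membered carbon ring. C1 carries the vinyl group, made of C8 and the terminal C5. C9 carries the amino group with N4, and H4 is one of the hydrogens on N4. The third ring carbon carries a hydroxyl group and appears in none of the changing bonds. In the product, the former H4 sits on C5, which has become a methyl group. So C5-H4 forms and N4-H4 breaks. The ring bond C9-C1 breaks, and the ring is gone. C9-N4 rises to a double bond, C1-C8 rises to a double bond, and C5-C8 drops to a single bond. The six reacting atoms H4, N4, C9, C1, C8 and C5 make up a ring at the transition state.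

Now the reasoning of the forecast. The forecaster pictured a pericyclic hydrogen shift coupled to the ring opening, and it thought that no charged intermediate would appear. The forecaster reasoned that opening the small ring should help the barrier relative to an open-chain analogue. It also thought that a hydrogen on nitrogen should be harder to hand over than one on oxygen, and that the imine should be a poorer product than a carbonyl compound would be. The forecaster judged the hydroxyl group to be a spectator. Weighing these points, it expected a barrier below that of a typical open-chain case. For the geometry, the forecaster assumed a roughly synchronous process. The ring bond should then be stretched without being gone, and the hydrogen should sit roughly midway between nitrogen and carbon. The forecaster reasoned that the products would be reached only after much reorganisation, so it expected a central transition state with N4-H4 moderately elongated.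

Next, what the calculation gives, geometry to begin with. As for the course of the step, the path has a single stage. The starting points are an N4-H4 distance of 1.02 Å at the reactant end of the path and a C9-C1 distance of 1.53 Å. The saddle point shows lengths of 1.50 Å for C5-H4 and 1.22 Å for N4-H4 and 2.06 Å for C9-C1 at the transition state. The hydrogen ends up at a C5-H4 distance of 1.09 Å at the product end of the path.

Bond orders need a convention: the bond orders are of Wiberg's kind, in the IAO basis and the charges are IAO charges, at B3LYP-D3(BJ)/def2-SVP. For the two breaking bonds, the bond order of C9-C1 at the transition state, 0.36, is smaller than that of N4-H4, 0.55. In terms of progress, C9-C1 has covered 62% of the way to its product bond order at the transition state, while N4-H4 has covered 39% of the way to its product bond order. For the new bond, C5-H4 has covered 36% of the way to its product bond order. By this measure the step is less synchronous than the forecaster assumed, with the ring opening ahead of the hydrogen transfer. On the two bonds to the hydrogen, N4-H4 and C5-H4 are about equally far along at the transition state. As an overall figure, on average the three forming and breaking bonds stand at 46% of their change in bond order at the transition state. The three bonds of the carbon and nitrogen frame come out as C9-N4 with a bond order of 1.43, C1-C8 with a bond order of 1.50 and C5-C8 with a bond order of 1.40.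

A look at the charges on the terminal carbon: the calculation gives -0.30 e on C5 at the reactant end of the path, and then -0.43 e on C5 at the transition state. The moving hydrogen carries 0.25 e on H4 at the reactant end of the path, and then 0.21 e on H4 at the transition state.

Now the energies, again with the convention up front: energies are given in electronic energy at ωB97M-V/def2-TZVP//B3LYP-D3(BJ)/def2-SVP in the gas phase, unless something else is named, and a barrier is counted from the minimum at the reactant end of the path. The calculation gives a 26.4 kcal/mol barrier in electronic energy above the minimum at the reactant end of the path at ωB97M-V/def2-TZVP//B3LYP-D3(BJ)/def2-SVP in the gas phase. For the whole step it gives a reaction energy of -13.1 kcal/mol in electronic energy between the minima at the two ends of the path at ωB97M-V/def2-TZVP//B3LYP-D3(BJ)/def2-SVP in the gas phase.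

Item by item, then. On the ring bond: the blind forecast of 2.05 Å for C9-C1 at the transition state came out 0.01 Å too short, which counts as a hit. On the bond from nitrogen to the hydrogen: the forecast of 1.30 Å for N4-H4 came out 0.08 Å too long, which counts as a hit. On the position of the saddle point: the blind forecast that the transition state would be central holds: the transition state is central. On the barrier: the blind forecast of 32.0 kcal/mol for the barrier in electronic energy above the minimum at the reactant end of the path at ωB97M-V/def2-TZVP//B3LYP-D3(BJ)/def2-SVP in the gas phase came out 5.6 kcal/mol too high.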